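`COC(=O)[C:9](/[CH:1]=[N:6]/c1ccccc1F)=[N+:5]=[N-:7]`

Which bonds have to be made and broken, and what happens to N6-N7, C1-C9, N6-C1 and N5-N7? You can read them off the reaction: `COC(=O)[C:9](/[CH:1]=[N:6]/c1ccccc1F)=[N+:5]=[N-:7]>>COC(=O)[c:9]1[cH:1][n:6](-c2ccccc2F)[n:7][n:5]1`. As drawn, from left to right, this step is a ring closure of an alpha-diazoimine to a 1,2,3-triazole.

Start with the reactant and walk along its chain. C9 carries three things: the methyl ester group, the diazo group through N5, and C1. N5 is the middle nitrogen of that diazo group, with a formal plus charge, and N7 is its outer nitrogen, with a formal minus charge. C1 bears one hydrogen and a double bond to N6, the imine nitrogen. N6 carries a phenyl ring, and that ring has a fluorine on the carbon next to the one bound to N6.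

Where are the two ends that have to meet? They are N7 and N6, and you can trace the chain that links them: N7, N5, C9, C1, N6. What do you make between them? N6-N7 forms, and that one new bond closes the chain. None of the bonds along the chain breaks. N6-C1 drops to a single bond, and so does C9-N5. C1-C9 gains double-bond character. N5-N7 is drawn as a double bond in the reactant, and N5 and N7 remain neighbours in the product.

What is new in the product? It has a five-membered ring of C9, C1, N6, N7 and N5, drawn as a triazole, and the formal charges are gone. N6 now holds three bonds: to C1, to N7 and to the fluorinated phenyl ring. C1 keeps its hydrogen, and C9 keeps the ester group.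

Both barriers are electronic energies in the gas phase, counted from the reactant at its lowest located minimum, on geometries from B3LYP-D3(BJ)/def2-SVP. Between B3LYP-D3(BJ)/def2-SVP and B3LYP-D3(BJ)/def2-TZVP this step's barrier moves by +1.2 kcal/mol: from 6.3 kcal/mol to 7.5 kcal/mol. The class's own record, 64 steps computed alike: a median move of +1.0 kcal/mol, eight of ten from +0.4 kcal/mol to +1.3 kcal/mol: this step lies inside that span. Add the class's median to a barrier at B3LYP-D3(BJ)/def2-SVP: in eight of ten or more of these steps the sum lay within 0.6 kcal/mol of the barrier at B3LYP-D3(BJ)/def2-TZVP; on a next step of the class allow for as much. For this step the sum is 7.3 kcal/mol and the barrier at B3LYP-D3(BJ)/def2-TZVP 7.5 kcal/mol: 0.2 kcal/mol apart, within the allowance.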